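In `CC(C)C/[C:7](=[CH:4]/[CH-:9][N+:3]#[C:1]C)[CH3:6]>>CC(C)C[C:7](/[CH:4]=[CH:9]\[N:3]=[CH:1]\C)=[CH2:6]` you have one bond to make, H6-C1, and one to break, H6-C6. As drawn, from left to right, this step is a [1,6] shift of hydrogen from a methyl group, cis to the dipole on the far carbon of the vinyl group, to the nitrile carbon of a C-vinyl nitrile ylide, giving a 2-azatriene.

Start on the left. What is the molecule there? It is the nitrile ylide, with a formal plus on N3 and a formal minus on C9, and N3 is triple-bonded to C1. C1 carries a methyl group. C9 and C4 each carry one hydrogen. C4 is double-bonded to C7, and C7 bears an isobutyl group and C6, the methyl group that holds H6.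

And what do you find on the right? A molecule with no formal charges. H6 passes from C6 to C1, and C1 there carries the former H6 and its methyl group, with a double bond to N3. C6 is a methylene end on this side. C6-C7 rises to a double bond, C7-C4 drops to a single bond, and C4-C9 rises to a double bond. Across C4-C9, C7 and N3 stand cis. Across the double bond at N3, C9 and the methyl group on C1 stand trans.

The geometries come from B3LYP-D3(BJ)/def2-SVP and stay the same at both levels; a reaction energy is the difference between the reactant and the product, each at its lowest located minimum; the comparison is of electronic energies in the gas phase. For this step the calculation gives a reaction energy of -23.2 kcal/mol at B3LYP-D3(BJ)/def2-SVP and of -27.2 kcal/mol at ωB97M-V/def2-TZVP, a shift of -4.0 kcal/mol. In this class, with 166 steps counted, the shift has its median at -4.0 kcal/mol; -5.5 kcal/mol to -2.6 kcal/mol holds eight of ten; this step, not one of those counted, lies inside that span. For a further step of this class, take 4.0 kcal/mol off the value at B3LYP-D3(BJ)/def2-SVP, and the result estimates that step's reaction energy at ωB97M-V/def2-TZVP, allowing 1.5 kcal/mol, that span's farthest reach from its median; the margin tells how well the one level can stand in for the other in this class, not how accurate either is. On this step -23.2 kcal/mol less 4.0 kcal/mol gives -27.2 kcal/mol, which is the value computed at ωB97M-V/def2-TZVP to the tenth; taken over unchanged, the value at B3LYP-D3(BJ)/def2-SVP would lie 4.0 kcal/mol from the one at ωB97M-V/def2-TZVP.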